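How high is the barrier of this step, and how far does the number differ from one level of theory to another?

Let us start with the structures and leave the numbers for later. Here is the reaction as drawn: `CO[C:4]1=[N:5][C@H:8](c2ccncc2)[CH2:3]1>>CO[C:4](/[N:5]=[CH:8]/c1ccncc1)=[CH2:3]`. The reactant holds a four-membered ring. C4 carries the methoxy group and is joined to N5 by a double bond. C8 carries the pyridine ring, attached through the carbon opposite the pyridine nitrogen, and also one hydrogen. C3 is a methylene group, and it links C4 to C8.

Now compare the two sides. C3-C8 breaks, and the ring is gone. C3-C4 rises to a double bond, N5-C8 rises to a double bond, and C4-N5 drops to a single bond. On the right stands an open chain: C3 is a methylene end on C4, C4 still bears the methoxy group, and C8 still bears the pyridine ring.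

As drawn, from left to right, this step is a four-electron ring opening of a 1-azetine.

The saddle point of this step and the minima on both sides were optimised at B3LYP-D3(BJ)/def2-SVP, and each other level named below is a single point on those geometries. Whoever quotes a barrier for this step quotes it at some level. So what does going to another level do to it, and in which direction?

Energies are given in electronic energy at B3LYP-D3(BJ)/def2-SVP in the gas phase, unless something else is named, and a barrier is counted from the reactant at its lowest located minimum.

Take the levels that keep the basis set of the geometry's own level, then those with another basis set. Going from B3LYP-D3(BJ)/def2-SVP to B3LYP/def2-SVP//B3LYP-D3(BJ)/def2-SVP, in electronic energy in the gas phase, moves the barrier, counted from the reactant at its lowest located minimum, by 0.1 kcal/mol, which counts as about the same. Next, going from B3LYP-D3(BJ)/def2-SVP to PBE0-D3(BJ)/def2-SVP//B3LYP-D3(BJ)/def2-SVP, in electronic energy in the gas phase, raises the barrier, counted from the reactant at its lowest located minimum, by 4.0 kcal/mol. With a new basis set as well, going from B3LYP-D3(BJ)/def2-SVP to ωB97M-V/def2-TZVP//B3LYP-D3(BJ)/def2-SVP, in electronic energy in the gas phase, raises the barrier, counted from the reactant at its lowest located minimum, by 5.4 kcal/mol. Finally, going from B3LYP-D3(BJ)/def2-SVP to ωB97X-D/6-311+G(d,p)//B3LYP-D3(BJ)/def2-SVP, in electronic energy in the gas phase, raises the barrier, counted from the reactant at its lowest located minimum, by 6.3 kcal/mol.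

And what are the barriers themselves? Taking the levels in the same order, the barrier in electronic energy above the reactant at its lowest located minimum in the gas phase, always with the saddle point and the minima on both sides as optimised at B3LYP-D3(BJ)/def2-SVP, comes to 29.9 kcal/mol at B3LYP-D3(BJ)/def2-SVP, 29.9 kcal/mol at B3LYP/def2-SVP, 34.0 kcal/mol at PBE0-D3(BJ)/def2-SVP, 35.3 kcal/mol at ωB97M-V/def2-TZVP and 36.2 kcal/mol at ωB97X-D/6-311+G(d,p).

Now the two ends of the step. Does the open chain lie below the ring or above it, and what does each level say? The step starts with a reaction energy of -4.7 kcal/mol in electronic energy between the separate, relaxed molecules of the two sides at B3LYP-D3(BJ)/def2-SVP in the gas phase. Beside it stands a reaction energy of -5.3 kcal/mol in electronic energy between the separate, relaxed molecules of the two sides at B3LYP/def2-SVP//B3LYP-D3(BJ)/def2-SVP in the gas phase. The next entry is a reaction energy of 1.4 kcal/mol in electronic energy between the separate, relaxed molecules of the two sides at PBE0-D3(BJ)/def2-SVP//B3LYP-D3(BJ)/def2-SVP in the gas phase. Then comes a reaction energy of 2.4 kcal/mol in electronic energy between the separate, relaxed molecules of the two sides at ωB97M-V/def2-TZVP//B3LYP-D3(BJ)/def2-SVP in the gas phase. The series closes with a reaction energy of 3.2 kcal/mol in electronic energy between the separate, relaxed molecules of the two sides at ωB97X-D/6-311+G(d,p)//B3LYP-D3(BJ)/def2-SVP in the gas phase.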